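`C[Si](C)(C)[N:2]=[N+:8]=[N-:1].C/[CH:6]=[CH:5]/C>>C[Si](C)(C)[N:2]1[N:8]=[N:1][C@H:5](C)[C@H:6]1C`

`C[Si](C)(C)[N:2]=[N+:8]=[N-:1].C/[CH:6]=[CH:5]/[N+](=O)[O-]>>C[Si](C)(C)[N:2]1[N:8]=[N:1][C@@H:5]([N+](=O)[O-])[C@@H:6]1C`

Taken from left to right as drawn, the one reaction is a 1,3-dipolar cycloaddition of an azide to an alkene and so is the other.

The single change between the two structures is the group on C5: the methyl member carries a methyl group there, the nitro member a nitro group. On the left-hand side of each reaction stand two separate molecules. One is the azide, a chain of N2, N8 and N1 with a trimethylsilyl group on N2, a positive formal charge on N8 and a negative one on N1. The other is the alkene, with C5 and C6 joined by a double bond and a methyl group on C6. On the right-hand side of each reaction stands one molecule with a ring of five atoms: N2, N8, N1, C5 and C6. In both members the right-hand side has two bonds that the left-hand side lacks, N2-C6 and N1-C5. No bond breaks outright; N2-N8 drops to a single bond, C6-C5 drops to a single bond, and the formal charges on N8 and N1 are gone. The changed group is bonded directly to C5 on each side, an atom whose bonds change: an alkene carbon on the left-hand side, a ring carbon bonded to N1 and C6 on the right-hand side.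

Reaction energies are ranked with their signs, the more negative being the lower, and not ranked at 1.0 kcal/mol or less apart; reactants and products keep the structures optimised at B3LYP-D3(BJ)/def2-SVP, at whichever level their energy is computed; right-hand side less left-hand side, taken between the separate, relaxed molecules of the two sides: that is either member's reaction energy; the four reaction energies are electronic energies, computed for the gas phase.

At B3LYP/def2-SVP the reaction energy of the methyl member is -13.3 kcal/mol and that of the nitro member -11.1 kcal/mol; the two differ by 2.2 kcal/mol, with the methyl member the lower.

Taken at B3LYP-D3(BJ)/def2-SVP, the reaction energy is -22.1 kcal/mol in the methyl member's case and -19.9 kcal/mol in the nitro member's; the two differ by 2.2 kcal/mol, with the methyl member the lower.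

Run the nitro member's reaction forwards and the methyl member's backwards, on paper: the energy of that exchange is the nitro member's reaction energy less the methyl member's.

The shifts from B3LYP/def2-SVP to B3LYP-D3(BJ)/def2-SVP are -8.8 kcal/mol (the methyl member) and -8.8 kcal/mol (the nitro member); the difference is +2.2 kcal/mol both times: unchanged to the tenth.

In this class, where 490 pairs of 505 reactions are counted, the median shift of a reaction energy is 7.2 kcal/mol in size, the median change of a difference 0.7 kcal/mol; eight in ten differences change by 1.2 kcal/mol or less; for the 353 pairs that can be ranked at B3LYP/def2-SVP, the ranking at B3LYP-D3(BJ)/def2-SVP is the same in 310, reversed in none and too close to call in 43; this pair was itself counted.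

Given a further pair from this class, the difference at B3LYP/def2-SVP serves as the estimate at B3LYP-D3(BJ)/def2-SVP, to within 1.2 kcal/mol eight times out of ten; in 310 of the 353 ranked pairs the lower member stays the same; single reaction energies are shifted at least twice as much, 7.2 kcal/mol against 0.7 kcal/mol in the median; whether either level is right in itself, these counts do not say.

The rule holds exactly here: the difference is the same to the tenth at both settings; at B3LYP/def2-SVP as at B3LYP-D3(BJ)/def2-SVP, the lower reaction energy belongs to the methyl member.

How often such an estimate holds was counted on some computed cases of the class; for further cases it may hold less often.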